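How high is the barrier of this step, `[C@]1(C=C)(O[C@H]([C@H](F)[C@@H]1O)c1ccc2n1[n:2]cnc2N)CO.C([CH2:7][Br:5])=C>>[n+:2]1([CH2:7]C=C)cnc(N)c2n1c([C@H]1[C@@H]([C@@H]([C@](O1)(CO)C=C)O)F)cc2.[Br-:5]`, and what does that one figure mean?

Begin with the bonds: N2-C7 has to form and C7-Br5 has to break. N2 is a ring nitrogen of the substrate, and C7 is the methylene carbon of the allyl bromide, the carbon that carries Br5. In the product N2 bears the allyl group and a formal positive charge, and Br5 stands apart as bromide. As drawn, the step is a substitution of halide by a pyridine-type ring nitrogen.

Three questions are open. How high is the saddle point of this step? In which kind of energy is that height told? From which zero is it counted?

A height needs a convention, so let us name ours: the zero is the separated molecules, in gas-phase electronic energy, except where stated. Both geometries and energies were computed with OrbMol v2, which is a neural network potential. For the step in front of us, the computation returns a 37.1 kcal/mol barrier, in electronic energy, above the separate molecules. The path started from a single initial conformer.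

That figure is one of several correct ones for this saddle point. Let us go on from the bare electronic energy to free energy. The treatment of low modes after Grimme gives each vibration an entropy between that of a harmonic oscillator and that of a free rotor, closer to the rotor the softer the vibration, while zero-point energy and enthalpy stay harmonic. For the same saddle point, free energy gives a 51.1 kcal/mol barrier, in free energy (1 atm, 298 K, Grimme's treatment of low modes), above the separate molecules. On the scale of free energy, the barrier from the isolated molecules lies 14.0 kcal/mol higher than in electronic energy.

Now the other question: from where is the barrier counted? Two partners offer two zeros, the separated molecules and the two molecules lying together as one pair. Back in electronic energy, the second zero gives a 43.1 kcal/mol barrier, in electronic energy, above the complex of the two partners. Set side by side, from the two partners' complex the electronic barrier is 6.0 kcal/mol higher than from the separated molecules. In free energy, the same second zero gives a 44.3 kcal/mol barrier, in free energy, above the complex of both partners. The potential approximates ωB97M-V/def2-TZVPD.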